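The ring as drawn in `O=[c:3]1[o:1][n:5][c:2](-[c:4]2ccco2)[o:7]1` has five atoms: C2, O7, C3, O1 and N5. C2 carries the furan ring through C4, C3 carries the exocyclic carbonyl oxygen, and N5 sits next to C2 and is bonded to O1. Which bonds must change to reach `O=[C:3]=[O:1]` and `[O:7]=[C:2]=[N:5][c:4]1ccco1`? C4-C2 breaks, N5-O1 breaks and C3-O7 breaks, while C4-N5 forms. So the furan ring passes from C2 to N5. C2-O7 rises to a double bond, and O1-C3 rises to a double bond.

The saddle point of this step and the minima on both sides were optimised at B3LYP-D3(BJ)/def2-SVP in the gas phase, and every other level here is a single point on those structures. What has to be known? How high is the barrier at each level, what reaction energy stands beside it, and by how much does each single point differ from the level of the optimisation?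

Unless something else is named, an energy here is an electronic energy at B3LYP-D3(BJ)/def2-SVP in the gas phase, and a barrier is counted from the reactant at its lowest located minimum. The number to pin down first belongs to the level of the optimisation, and the calculation gives a barrier in electronic energy above the reactant at its lowest located minimum at B3LYP-D3(BJ)/def2-SVP in the gas phase that comes to 40.3 kcal/mol. Now the single points, one functional after another. The first of them carries a barrier in electronic energy above the reactant at its lowest located minimum at PBE0-D3(BJ)/def2-SVP//B3LYP-D3(BJ)/def2-SVP in the gas phase that comes to 47.3 kcal/mol. The next brings a barrier in electronic energy above the reactant at its lowest located minimum at ωB97X-D/def2-SVP//B3LYP-D3(BJ)/def2-SVP in the gas phase that comes to 47.6 kcal/mol. A second basis set for that functional yields a barrier in electronic energy above the reactant at its lowest located minimum at ωB97X-D/6-311+G(d,p)//B3LYP-D3(BJ)/def2-SVP in the gas phase that comes to 41.7 kcal/mol. The last functional comes with two basis sets, and the first of these has a barrier in electronic energy above the reactant at its lowest located minimum at M06-2X/6-31G(d)//B3LYP-D3(BJ)/def2-SVP in the gas phase that comes to 50.9 kcal/mol. The second has a barrier in electronic energy above the reactant at its lowest located minimum at M06-2X/def2-TZVP//B3LYP-D3(BJ)/def2-SVP in the gas phase that comes to 48.4 kcal/mol.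

Now the reaction energies, in the same order. The level of the optimisation returns a reaction energy of -43.0 kcal/mol in electronic energy between the separate, relaxed molecules of the two sides at B3LYP-D3(BJ)/def2-SVP in the gas phase. The first single point has a reaction energy of -38.0 kcal/mol in electronic energy between the separate, relaxed molecules of the two sides at PBE0-D3(BJ)/def2-SVP//B3LYP-D3(BJ)/def2-SVP in the gas phase. The next carries a reaction energy of -42.2 kcal/mol in electronic energy between the separate, relaxed molecules of the two sides at ωB97X-D/def2-SVP//B3LYP-D3(BJ)/def2-SVP in the gas phase. Its companion basis set yields a reaction energy of -46.4 kcal/mol in electronic energy between the separate, relaxed molecules of the two sides at ωB97X-D/6-311+G(d,p)//B3LYP-D3(BJ)/def2-SVP in the gas phase. Then comes a reaction energy of -34.5 kcal/mol in electronic energy between the separate, relaxed molecules of the two sides at M06-2X/6-31G(d)//B3LYP-D3(BJ)/def2-SVP in the gas phase. The list closes with a reaction energy of -41.6 kcal/mol in electronic energy between the separate, relaxed molecules of the two sides at M06-2X/def2-TZVP//B3LYP-D3(BJ)/def2-SVP in the gas phase.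

How far does each single point stand from the level of the optimisation? Take the barriers again. For the first single point, set against B3LYP-D3(BJ)/def2-SVP, PBE0-D3(BJ)/def2-SVP//B3LYP-D3(BJ)/def2-SVP raises the barrier, counted from the reactant at its lowest located minimum, by 7.0 kcal/mol, both in electronic energy in the gas phase. The second functional comes next: set against B3LYP-D3(BJ)/def2-SVP, ωB97X-D/def2-SVP//B3LYP-D3(BJ)/def2-SVP raises the barrier, counted from the reactant at its lowest located minimum, by 7.3 kcal/mol, both in electronic energy in the gas phase. On its other basis set, set against B3LYP-D3(BJ)/def2-SVP, ωB97X-D/6-311+G(d,p)//B3LYP-D3(BJ)/def2-SVP raises the barrier, counted from the reactant at its lowest located minimum, by 1.4 kcal/mol, both in electronic energy in the gas phase. For the last functional, set against B3LYP-D3(BJ)/def2-SVP, M06-2X/6-31G(d)//B3LYP-D3(BJ)/def2-SVP raises the barrier, counted from the reactant at its lowest located minimum, by 10.6 kcal/mol, both in electronic energy in the gas phase. With its other basis set, set against B3LYP-D3(BJ)/def2-SVP, M06-2X/def2-TZVP//B3LYP-D3(BJ)/def2-SVP raises the barrier, counted from the reactant at its lowest located minimum, by 8.1 kcal/mol, both in electronic energy in the gas phase.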